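In `C[C:3]([CH3:1])=[CH:8][C-:4](C)[N+:9]#[C:7]c1cccnc1>>C[C:3](=[CH2:1])/[CH:8]=[C:4](C)\[N:9]=[CH:7]\c1cccnc1`, H1-C1 has to break and H1-C7 has to form. The step drawn here, read from left to right, is a [1,6] shift of hydrogen from a methyl group, cis to the dipole on the far carbon of the vinyl group, to the nitrile carbon of a C-vinyl nitrile ylide, giving a 2-azatriene. The drawn structures also show C1-C3 rising to a double bond, C3-C8 dropping to a single bond, C8-C4 rising to a double bond and N9-C7 dropping from a triple to a double bond. C1 is a methyl carbon on C3, and C3 bears another methyl group. C8 carries one hydrogen and links C3 to C4. C4 bears a methyl group and the formal negative charge, N9 bears the formal positive charge, and C7, the receiving carbon, holds a pyridine ring. The atoms C1, C3, C8, C4, N9 and C7 form an open chain, with H1 leaving one end of it and arriving at the other.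

For the questions that come next, by bond order is meant the Wiberg bond order in the IAO basis, by charge the IAO charge, at B3LYP-D3(BJ)/def2-SVP. How long are the two bonds to H1 at the saddle point, and how far has each changed? What happens to the charge on H1 on its way? What has become of the bonds along the chain? How high is the barrier, and where does the step end?

The calculation starts from H1-C1 at 1.11 Å at the reactant end of the path and arrives at H1-C7 at 1.10 Å at the product end of the path. Between these ends stands a saddle point with a single imaginary frequency of 1128i cm-1, and its optimised structure has H1-C7 at 1.43 Å and H1-C1 at 1.30 Å at the transition state. In terms of bond order, H1-C7 stands at 43% of its change in bond order, and H1-C1 stands at 44% of its change in bond order. At the transition state, H1-C1 and H1-C7 are about equally far along, and the transition state is central. The migrating atom appears as H1 with a charge of 0.14 e at the reactant end of the path and as H1 with a charge of 0.13 e at the transition state. Along the chain, the two bonds gaining double-bond character show a bond order of 1.24 for C1-C3 and a bond order of 1.26 for C8-C4. Their neighbours in the chain show a bond order of 1.54 for C3-C8 and a bond order of 1.43 for C4-N9. The path has a single stage.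

For the energies, the level is ωB97M-V/def2-TZVP//B3LYP-D3(BJ)/def2-SVP in the gas phase, the energies are given in electronic energy and a barrier is counted from the minimum at the reactant end of the path, unless something else is named. The passage over the saddle point costs a barrier that comes to 14.1 kcal/mol above the minimum at the reactant end of the path, in electronic energy at ωB97M-V/def2-TZVP//B3LYP-D3(BJ)/def2-SVP in the gas phase. The step ends in the open-chain product with a -23.9 kcal/mol reaction energy between the minima at the two ends of the path, in electronic energy at ωB97M-V/def2-TZVP//B3LYP-D3(BJ)/def2-SVP in the gas phase.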